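The two partners can be read directly from their drawings. One partner, `[N-:7]=[N+:6]=[O:8]`, is an open chain of three atoms: terminal N7 with a formal negative charge, central N6 with a formal positive charge, and terminal O8. The other, `CCO[CH:2]=[C:5](C)C`, has a carbon-carbon double bond between C2 and C5. C2 carries the ethoxy group and one hydrogen, while C5 carries two methyl groups and no hydrogen. The two ends of the double bond differ and so do the two ends of the chain, so the partners can meet in two ways.

Both ways make a ring of five atoms from C2, C5, O8, N6 and N7, and they differ in which end of the chain meets which carbon. On the methyl-bearing carbon at oxygen path, `[N-:7]=[N+:6]=[O:8].CCO[CH:2]=[C:5](C)C>>CCO[C@H:2]1[N:7]=[N:6][O:8][C:5]1(C)C`, O8-C5 forms and N7-C2 forms. Its product, `CCO[C@H:2]1[N:7]=[N:6][O:8][C:5]1(C)C`, has the ethoxy-bearing carbon joined to N7 and the methyl-bearing carbon joined to O8. On the methyl-bearing carbon at nitrogen path, `[N-:7]=[N+:6]=[O:8].CCO[CH:2]=[C:5](C)C>>CCO[C@H:2]1[O:8][N:6]=[N:7][C:5]1(C)C`, O8-C2 forms and N7-C5 forms. Its product, `CCO[C@H:2]1[O:8][N:6]=[N:7][C:5]1(C)C`, has C2 joined to two oxygen atoms, that of the ethoxy group and O8. In both drawings C2-C5 drops to a single bond and O8-N6 drops to a single bond.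

The forecaster reasoned that the ethoxy group would polarise the double bond and that C5 would be its nucleophilic carbon. The forecaster mistakenly thought that the two methyl groups on C5 would reinforce this polarisation, though as donors on that carbon they oppose it. The forecaster argued that O8 should be the electrophilic end of the chain and N7 the nucleophilic end, which is probably the wrong way round, as the electrophilic end of nitrous oxide is usually the terminal nitrogen. Matching the ends as the forecaster assigned them would put O8 on C5 and N7 on C2. The forecaster judged that this frontier match should govern the transition state. The forecaster expected that the methyl-bearing carbon at oxygen path would have the lower barrier and that a clear gap would separate the two transition states.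

Energies are given in electronic energy at ωB97M-V/def2-TZVP//B3LYP-D3(BJ)/def2-SVP in the gas phase and a barrier is counted from the separated molecules, unless something else is named. On the ordering of the two paths, the blind forecast that the methyl-bearing carbon at oxygen path would have the lower barrier does not hold: the barrier in electronic energy above the separated molecules at ωB97M-V/def2-TZVP//B3LYP-D3(BJ)/def2-SVP in the gas phase on the methyl-bearing carbon at oxygen path, 29.4 kcal/mol, is higher than that on the methyl-bearing carbon at nitrogen path, 25.8 kcal/mol. The blind forecast of 3.0 kcal/mol for the gap by which the methyl-bearing carbon at oxygen path would lie below the other, both barriers taken in electronic energy above the separated molecules at ωB97M-V/def2-TZVP//B3LYP-D3(BJ)/def2-SVP in the gas phase, came out 6.6 kcal/mol too large.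

In the calculation, the methyl-bearing carbon at nitrogen path is favoured over the methyl-bearing carbon at oxygen path, of the paths computed, and the barrier in electronic energy above the separated molecules at ωB97M-V/def2-TZVP//B3LYP-D3(BJ)/def2-SVP in the gas phase of the methyl-bearing carbon at oxygen path lies 3.6 kcal/mol above that of the methyl-bearing carbon at nitrogen path. Beside these two barriers stands a second pair: the barrier in electronic energy above the separated molecules at B3LYP-D3(BJ)/def2-SVP in the gas phase on the methyl-bearing carbon at nitrogen path, 19.8 kcal/mol, is lower than that on the methyl-bearing carbon at oxygen path, 23.4 kcal/mol. For the rings as closed, the reaction energy in electronic energy between the separate, relaxed molecules of the two sides at ωB97M-V/def2-TZVP//B3LYP-D3(BJ)/def2-SVP in the gas phase on the methyl-bearing carbon at nitrogen path, -18.4 kcal/mol, is lower than that on the methyl-bearing carbon at oxygen path, -13.9 kcal/mol.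

What sets the two transition states apart? The shape is shared: at each of them the reacting atoms form a ring of five atoms. By bond order is meant the Wiberg bond order in the IAO basis, by charge the IAO charge, at B3LYP-D3(BJ)/def2-SVP. The transition state is early in both paths. How far have the forming bonds come on each path? The mean share of their change in bond order that the two forming bonds have made at the transition state of the methyl-bearing carbon at nitrogen path, 36%, and that at the transition state of the methyl-bearing carbon at oxygen path, 38%, are about the same. How evenly do the two forming bonds share that change? The synchronicity at the transition state of the methyl-bearing carbon at oxygen path, 0.88, is larger than that at the transition state of the methyl-bearing carbon at nitrogen path, 0.73. One further fact concerns the bonds of a single path: at the transition state of the methyl-bearing carbon at nitrogen path, N7-C5 is further along than O8-C2.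

The charges on the reacting atoms come next. At the nitrogen end of the chain, the charge on N7 at the transition state of the methyl-bearing carbon at oxygen path, -0.22 e, is more negative than that at the transition state of the methyl-bearing carbon at nitrogen path, -0.19 e. The two carbon atoms carry 0.08 e on C5 at the transition state of the methyl-bearing carbon at oxygen path and 0.06 e on C2. The carbon atoms on the other path carry 0.11 e on C2 at the transition state of the methyl-bearing carbon at nitrogen path and 0.02 e on C5. The remaining atom is the oxygen end of the chain, and the charge on O8 at the transition state of the methyl-bearing carbon at oxygen path, -0.31 e, is more positive than that at the transition state of the methyl-bearing carbon at nitrogen path, -0.36 e. Does the charge on O8 go along with the barrier here?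

In this pair the lower barrier in electronic energy above the separated molecules at ωB97M-V/def2-TZVP//B3LYP-D3(BJ)/def2-SVP in the gas phase goes with the more negative charge on O8 at the transition state.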